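Let's start with what the forecaster had on its desk, and what it lacked. You get the same view it had: the drawn structures, the bonds that change, the level, the medium and the question asked. It saw no number from the calculation, so everything it said came from reading the drawing. Here is that drawing, with labels on the reacting atoms: `COc1cccc(-[c:6]2[n:8][n:9](C)[c:1](=O)[o:5]2)c1>>COc1cccc([C:6]#[N+:8][N-:9]C)c1.O=[C:1]=[O:5]`. As drawn, from left to right, this step is a loss of carbon dioxide from a 1,3,4-oxadiazol-2(3H)-one to a nitrile imine.

Now read it slowly. The reactant carries a five-membered ring. Walk round it and you meet C6, N8, N9, C1 and O5. C6 bears the aryl group with its methoxy substituent, N9 bears a methyl group, and C1 bears a carbonyl oxygen. What has to happen? Two ring bonds break, C6-O5 and N9-C1, and no bond forms. On the right you find C6 triple-bonded to N8, a formal positive charge on N8 and a formal negative charge on N9. C1 has left with O5 and the carbonyl oxygen as carbon dioxide.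

So what would you say from this alone? The forecaster thought the cost would lie in giving up the stabilisation of the ring and in creating a high-energy dipole. It thought the gain would come from the very stable carbon dioxide and from the triple bond between C6 and N8. The forecaster concluded that this balance should fix the height of the barrier.

Next, how should the two breaking bonds behave at the transition state? The forecaster reasoned that C6-O5 would be the weaker of the two as a single bond from a ring carbon to an ether-type oxygen. It argued that N9-C1 would resist cleavage until the carbon dioxide fragment was largely formed. The forecaster expected the aryl group to stabilise the developing triple bond and the partial positive character at C6. It concluded that C6-O5 should already be long at the transition state, while N9-C1 should be stretched less.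

And the overall look of the transition state? The forecaster argued that the ring would have to be nearly unzipped before the triple bond and the linear carbon dioxide could develop. It concluded that the transition state should look more like the products than the reactant, and that it should be late.

Now turn to the calculation, and take the height first. Unless something else is named, an energy here is an electronic energy at ωB97X-D/def2-TZVP on geometries from B3LYP-D3(BJ)/def2-SVP in the gas phase, and a barrier is counted from the reactant at its lowest located minimum. How high is the climb when you try several functionals on the same structures? The barrier in electronic energy above the reactant at its lowest located minimum in the gas phase, always with the saddle point and the minima on both sides as optimised at B3LYP-D3(BJ)/def2-SVP, comes to 53.5 kcal/mol at B3LYP-D3(BJ)/def2-SVP, 54.4 kcal/mol at B3LYP/6-31G(d), 50.7 kcal/mol at B3LYP-D3(BJ)/def2-TZVP, 61.7 kcal/mol at M06-2X/6-31G(d) and 58.4 kcal/mol at ωB97X-D/def2-TZVP. The blind forecast of 43.0 kcal/mol for the barrier in electronic energy above the reactant at its lowest located minimum at ωB97X-D/def2-TZVP//B3LYP-D3(BJ)/def2-SVP in the gas phase lies 15.4 kcal/mol under the calculated value.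

What separates the two sides of the equation? Between them stands a reaction energy in electronic energy between the separate, relaxed molecules of the two sides at ωB97X-D/def2-TZVP//B3LYP-D3(BJ)/def2-SVP in the gas phase that comes to 49.5 kcal/mol. And what does a surrounding continuum do? Going from the gas phase to the SMD (solvation model based on density) continuum model of acetonitrile at B3LYP-D3(BJ)/def2-SVP, in electronic energy, lowers the barrier, counted from the reactant at its lowest located minimum, by 2.2 kcal/mol. Going from the gas phase to the SMD (solvation model based on density) continuum model of toluene at B3LYP-D3(BJ)/def2-SVP, in electronic energy, lowers the barrier, counted from the reactant at its lowest located minimum, by 1.2 kcal/mol.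

Now open up the geometry, beginning with the bond to the ring oxygen. The optimised structures have C6-O5 at 1.36 Å at the reactant end of the path and C6-O5 at 2.48 Å at the transition state. The forecast of 2.15 Å for C6-O5 is 0.33 Å shorter than the calculated value. Move round the ring to the bond between the nitrogen and the carbonyl carbon. There you read N9-C1 at 1.37 Å at the reactant end of the path and N9-C1 at 1.64 Å at the transition state. The forecast of 1.75 Å for N9-C1 is 0.11 Å longer than the calculated value and counts as a hit.

Next comes the bonding itself. The charges are IAO charges and the bond orders are of Wiberg's kind, in the IAO basis, at B3LYP-D3(BJ)/def2-SVP. How far has each bond come? Of the two breaking bonds you find a C6-O5 bond order of 0.11 at the transition state and an N9-C1 bond order of 0.64. Elsewhere in the ring you read a C6-N8 bond order of 2.23, a C1-O5 bond order of 1.56 and an N8-N9 bond order of 1.25. On the ring oxygen the calculation has O5 with a charge of -0.31 e at the reactant end of the path and O5 with a charge of -0.54 e at the transition state. On the methylated nitrogen it has N9 with a charge of -0.06 e at the reactant end of the path and N9 with a charge of -0.13 e at the transition state. C6-O5 has made 90% of its change in bond order, and N9-C1 has made 45% of its change in bond order. Along the path N9-C1 lags behind C6-O5. The two breaking bonds have made 67% of their change in bond order on average at the transition state, and the calculation reports a synchronicity of 0.67 at the transition state. The path runs in two stages through a single transition state, with no minimum between them. The blind forecast that the transition state would be late holds: the transition state is late.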